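What exactly changes in this molecule when its silyl group shifts, and how high is the barrier?

Start with the groups on and next to the reacting atoms as drawn: `C/[N:8]=[CH:7]/[CH:4]=[C:5](/C(F)(F)F)[O:9][SiH:3](C)C>>C[N:8](/[CH:7]=[CH:4]\[C:5](C(F)(F)F)=[O:9])[SiH:3](C)C`. As drawn, from left to right, this step is a 1,5-shift of a silyl group from oxygen to nitrogen.

In the reactant, Si3 carries one hydrogen and two methyl groups, and its fourth bond runs to O9. O9 is bonded to C5, which also bears a trifluoromethyl group and stands in a double bond to C4. C4 and C7 each carry one hydrogen and are joined by a single bond. C7 stands in a double bond to N8, and N8 bears a methyl group. The chain from O9 through C5, C4 and C7 to N8 holds five atoms, with the silicon at its oxygen end. Across the step, N8-Si3 forms as a new bond and O9-Si3 breaks. Along the chain, C5-O9 rises to a double bond, C4-C5 drops to a single bond, C7-C4 rises to a double bond, and N8-C7 drops to a single bond. In the product, N8 bears three single bonds, to its methyl group, C7 and Si3, and O9 bears only its double bond to C5.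

One level throughout, B3LYP-D3(BJ)/def2-SVP, gas phase, geometries and harmonic frequencies included; in this class one molecule passes through the saddle point; each barrier is taken from the reactant at its lowest located minimum. No vibration is ever at rest; what all of them keep at absolute zero is the zero-point energy, and its change enters the barrier. In electronic energy the barrier is 4.6 kcal/mol, with zero-point energy 5.3 kcal/mol: this step's correction comes to +0.7 kcal/mol. +0.5 kcal/mol is the median correction over 65 of the class's steps, and +0.3 kcal/mol to +0.8 kcal/mol holds four in five of them; the step told here lies inside that range. For a further step of the class: its electronic barrier plus 0.5 kcal/mol, margin 0.3 kcal/mol: enough in at least four of five counted steps. Here: 4.6 kcal/mol plus 0.5 kcal/mol makes 5.1 kcal/mol, against 5.3 kcal/mol computed: 0.2 kcal/mol apart, inside the margin.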